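For the step `C/[N:4]=[N+:3](\C)[N-:5]c1cccc(F)c1.Cl[C:9]#[CH:2]>>C[N:4]1[N:3](C)[N:5](c2cccc(F)c2)[CH:2]=[C:9]1Cl`, how far along the path between its two ends does the saddle point lie, and where does that place the step among the others of its class?

Two bonds have to be made, N4-C9 and N5-C2. Two drawn bonds give up one unit of order: N4-N3 drops to a single bond, and C9-C2 goes from a triple bond to a double bond. The step drawn here, read from left to right, is a 1,3-dipolar cycloaddition of an azimine to an alkyne.

The azimine is an open chain of three nitrogen atoms, N4, N3 and N5, with N3 in the middle. N3 carries the formal positive charge and a methyl group; it is joined to N4 by a double bond and to N5 by a single bond. N5 carries the formal negative charge. The two ends of the chain, N4 and N5, are the atoms that receive the new bonds. N4 bears a methyl group, and N5 bears a phenyl ring with a fluorine atom at a meta position. The alkyne has just two carbon atoms, C9 and C2, joined by a triple bond. C9 bears a chlorine atom and C2 bears a hydrogen atom.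

The labels fix the pairing as drawn. The methyl-bearing end N4 joins the chlorine-bearing carbon C9, and the aryl-bearing end N5 joins the hydrogen-bearing carbon C2. Each substituent stays on its atom throughout. In the product, N4, N3, N5, C2 and C9 are closed into one ring, with the double bond between C2 and C9. N4 now has three single bonds, to its methyl group, to N3 and to C9. N5 likewise has three, to its aryl group, to N3 and to C2. N3-N5 is drawn as a single bond on both sides of the arrow. The product as drawn carries formal charges on none of its atoms. At the saddle point, the reacting atoms N4, N3, N5, C2 and C9 form a ring of five atoms.

Counted from the complex of the two partners, the energies are electronic, at B3LYP-D3(BJ)/def2-SVP in the gas phase; how far a bond has come is measured by the share made of its change in Wiberg bond order from end to end of the path. 13.5 kcal/mol up to the saddle point, -59.1 kcal/mol from end to end of the path. The saddle point has N4-C9 at 2.20 Å (bond order 0.30) and N5-C2 at 2.18 Å (bond order 0.30). 28%: so far, on the mean, the two forming bonds have come at the saddle point; over 158 steps of the class, computed alike, the median is 30%, and the middle eight tenths run from 28% to 32%: this step lies at the lower edge of that span, within a point of its end. Cut in two at their median reaction energy, -51.5 kcal/mol, these steps stand so: the more downhill half has its saddle points at a median of 29%, the other half at 30%: within a point of each other: in this class the two halves do not part; this step is of the more downhill half. From class to class: of the 87 classes computed alike, the third whose median reaction energies are the most downhill (-107.9 kcal/mol to -31.5 kcal/mol) has its classes' saddle points at a median of 27%, the middle third 39%, the third at the uphill end (-9.5 kcal/mol to +39.7 kcal/mol) 51%; this step's class, at -51.5 kcal/mol, is of the first third; for related steps textbooks know this direction, the more downhill the earlier the saddle point, as the Hammond postulate. On a next step of this step's class allow for 2 points to either side of the class's median: eight of ten or more of its steps lie within that.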